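Read from the drawn structures, the diene is the furan `CO[c:1]1[cH:4][cH:7]o[cH:3]1`, a ring of five atoms whose oxygen lies between C7 and C3. C1 carries a methoxy group and is joined to C3 on one side and to C4 on the other, so the substituent stands next to one reacting end of the diene and two atoms away from the other. The partner is the acrylate `COC(=O)[CH:8]=[CH2:2]`: C8 bears the methyl ester group, and C2 is an unsubstituted methylene end.

In the product `COC(=O)[C@H:8]1[C@@H:7]2O[C@@H:3]([C:1](OC)=[CH:4]2)[CH2:2]1` two new bonds are present: C7-C8 forms and C3-C2 forms. C7-C4 drops to a single bond, C1-C3 drops to a single bond and C8-C2 drops to a single bond, while C4-C1 rises to a double bond that keeps the methoxy group on C1. The ring oxygen becomes the bridge between C7 and C3. The ester-bearing carbon therefore ends up beside C7, the diene end remote from the methoxy group. At the saddle point the reacting atoms form a ring of six atoms, and the arrangement located is endo, with the acrylate s-cis.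

The saddle point and the minima on both sides were optimised at B3LYP-D3(BJ)/def2-SVP; the other levels are single points on those structures. How high is the barrier, and how does the number differ with the level that is named beside it? On conventions, barriers are counted from the separated molecules; unless something else is named they are given in electronic energy, in the gas phase, at B3LYP-D3(BJ)/def2-SVP.

The shifts come before the absolute values. Keeping a double-zeta basis, set against B3LYP-D3(BJ)/def2-SVP, M06-2X/6-31G(d)//B3LYP-D3(BJ)/def2-SVP raises the barrier, counted from the separated molecules, by 2.2 kcal/mol, both in electronic energy in the gas phase. With the triple-zeta basis, set against B3LYP-D3(BJ)/def2-SVP, M06-2X/def2-TZVP//B3LYP-D3(BJ)/def2-SVP raises the barrier, counted from the separated molecules, by 5.4 kcal/mol, both in electronic energy in the gas phase.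

As absolute values in the same order of levels, the barrier in electronic energy above the separated molecules in the gas phase, always with the saddle point and the minima on both sides as optimised at B3LYP-D3(BJ)/def2-SVP, comes to 5.9 kcal/mol at B3LYP-D3(BJ)/def2-SVP, 8.1 kcal/mol at M06-2X/6-31G(d) and 11.4 kcal/mol at M06-2X/def2-TZVP.

What does the reaction energy come to? The geometry's own level yields a reaction energy in electronic energy between the separate, relaxed molecules of the two sides at B3LYP-D3(BJ)/def2-SVP in the gas phase that comes to -16.7 kcal/mol. Next stands a reaction energy in electronic energy between the separate, relaxed molecules of the two sides at M06-2X/6-31G(d)//B3LYP-D3(BJ)/def2-SVP in the gas phase that comes to -22.9 kcal/mol. The remaining single point provides a reaction energy in electronic energy between the separate, relaxed molecules of the two sides at M06-2X/def2-TZVP//B3LYP-D3(BJ)/def2-SVP in the gas phase that comes to -17.6 kcal/mol.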